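On seeing `Fc1cccc([N+:4]#[C-:7])c1.CO[c:11]1[n:9][n:10][c:8](OC)[n:5][n:6]1>>CO[C@@:11]12[C:7](=[N:4]c3cccc(F)c3)[C@@:8](OC)([N:10]=[N:9]1)[N:5]=[N:6]2`, the forecaster thought that C7 would act as a one-atom component and bond to C11 and C8 simultaneously. As drawn, from left to right, this step is a [4+1] cycloaddition of an isocyanide to a 1,2,4,5-tetrazine. Partner A is `[C-:7]#[N+:4]c1cccc(F)c1`, which bears N4 and C7, and partner B is `CO[c:11]1[n:9][n:10][c:8](OC)[n:5][n:6]1`, which bears N5, N6, C8, N9, N10 and C11.

The ring of partner B has six atoms. C11 and C8 stand opposite each other in it, and each bears a methoxy group. Two bonds form, C7-C11 and C7-C8, so C7 bridges the ring and ends with a double bond to N4, which carries the fluorinated aryl ring. N6-N5 and N10-N9 each rise to a double bond, while C11-N6, C11-N9, N5-C8 and C8-N10 each drop to a single bond.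

The forecaster pictured the lone pair on C7 donating into a vacant orbital of the ring. It reasoned that the ring would return density into an empty orbital on C7. The forecaster argued that the methoxy groups would donate into the ring and make it a weaker electrophile, which would raise the barrier. The forecaster thought that the fluorine would slightly reduce the nucleophilicity of C7, and that this would push the barrier the same way. Both effects were expected to put the barrier above that of a tetrazine with acceptor groups. Since C11 and C8 were equivalent by symmetry in the reactant, the forecaster expected a nearly synchronous transition state. It pictured the two forming bonds as long and nearly equal, with the ring only modestly puckered. The forecaster judged that a great deal of ring distortion would still lie ahead of such a structure, and that the transition state should stand in the central region of the path.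

The calculation locates a saddle point with a single imaginary frequency of 228i cm-1. The optimised structure has C7-C11 measuring 1.97 Å at the transition state, and the forecast of 2.15 Å for C7-C11 came out 0.18 Å too long. Turning to the C8 side, one finds C7-C8 measuring 1.95 Å: the forecast of 2.25 Å for C7-C8 came out 0.30 Å too long. The path ends with C7-C11 measuring 1.58 Å at the product end of the path and C7-C8 measuring 1.58 Å.

How far has the bonding itself come at the saddle point? Here charges are IAO charges and bond orders are Wiberg bond orders in the IAO basis, at B3LYP-D3(BJ)/def2-SVP. The bond order of C7-C11 at the transition state, 0.41, and that of C7-C8, 0.43, are about the same. Within the ring, the structure has an N6-N5 bond order of 1.64 at the transition state and an N10-N9 bond order of 1.57. Around C11 stand a C11-N6 bond order of 1.12 and a C11-N9 bond order of 1.15. Around C8 stand an N5-C8 bond order of 1.11 and a C8-N10 bond order of 1.15. The link from C7 to the aryl nitrogen has a C7-N4 bond order of 2.38. C7-C11 stands at 49% of its change in bond order, and C7-C8 stands at 51% of its change in bond order. The two forming bonds have made 50% of their change in bond order on average, with a synchronicity of 0.99 at the transition state. The blind forecast that the transition state would be central holds: this is a central transition state.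

Charge passes between the two molecules on the way: partner A has given up 0.17 e of charge at the transition state, and partner B has taken up 0.17 e of charge at the transition state. On the attacking carbon the charge goes from -0.09 e on C7 at the reactant end of the path to 0.09 e on C7 at the transition state. Across the frontier orbitals, the gap from the HOMO of partner A to the LUMO of partner B at B3LYP-D3(BJ)/def2-SVP, 4.5 eV, and the gap from the HOMO of partner B to the LUMO of partner A at B3LYP-D3(BJ)/def2-SVP, 4.7 eV, are about the same.

Energies come next, and the level is ωB97M-V/def2-TZVP//B3LYP-D3(BJ)/def2-SVP in the gas phase, the energies are given in electronic energy and a barrier is counted from the complex of the two partners, unless something else is named. Deforming the two partners into their shapes at the saddle point has its price, and the electronic distortion energy of partner B at B3LYP-D3(BJ)/def2-SVP in the gas phase, 37.0 kcal/mol, is larger than that of partner A, 0.0 kcal/mol. Set against this stands an electronic interaction energy of -19.4 kcal/mol between the two distorted partners at the transition state at B3LYP-D3(BJ)/def2-SVP in the gas phase. The step as a whole comes with a reaction energy that comes to 9.4 kcal/mol between the minima at the two ends of the path, in electronic energy at ωB97M-V/def2-TZVP//B3LYP-D3(BJ)/def2-SVP in the gas phase. One figure for the climb is a 17.7 kcal/mol barrier above the separated molecules, in electronic energy at B3LYP-D3(BJ)/def2-SVP in the gas phase. The other figure for the climb is a 27.8 kcal/mol barrier above the complex of the two partners, in electronic energy at ωB97M-V/def2-TZVP//B3LYP-D3(BJ)/def2-SVP in the gas phase, and the blind forecast of 22.0 kcal/mol for the barrier in electronic energy above the complex of the two partners at ωB97M-V/def2-TZVP//B3LYP-D3(BJ)/def2-SVP in the gas phase came out 5.8 kcal/mol too low.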